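What do the drawn structures tell before any energy is known? The first molecule, `C/[N+:3]([CH2-:5])=[CH:1]\C#N`, has a positively charged N3 that bears a methyl group and sits between two carbons. C1 carries a cyano group and one hydrogen; C5 is a bare methylene end with the formal negative charge. The second molecule, `C[Se][CH:4]=[CH2:6]`, is an alkene. C4 bears a methylselanyl group, and C6 is an unsubstituted methylene end. In the product `C[Se][C@@H:4]1[CH2:5][N:3](C)[C@@H:1](C#N)[CH2:6]1` a five-membered ring is drawn. To reach it, C1-C6 forms and C5-C4 forms. C6-C4 and N3-C1 drop to single bonds.

How high a climb would one foresee from this alone? The forecaster reasoned that the cyano group pulls density away from C1. It reasoned that the selenium lone pair pushes density onto C6. It inferred that the pairing of these two atoms should suit the polarisation of both molecules, but this is probably mistaken, as the cyano group stabilises negative charge at C1 and leaves C5 as the more electrophilic end. The forecaster judged the ylide to be a reactive partner with little to pay for its own deformation. It expected a climb above that for a strongly activated alkene but below that for stabilised dipoles. For the reaction energy, the forecaster argued that two new single bonds would replace one alkene double bond and a weak delocalisation. The ring was thought to be relaxed, and the lost link between the cyano group and the ylide should trim the release slightly.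

A barrier is only a number once its terms are fixed. The convention: unless something else is named, an energy here is an electronic energy at ωB97M-V/def2-TZVP on geometries from B3LYP-D3(BJ)/def2-SVP in the gas phase, and a barrier is counted from the separated molecules. On these terms the saddle point, of exo shape, stands at a 1.3 kcal/mol barrier in electronic energy above the separated molecules at ωB97M-V/def2-TZVP//B3LYP-D3(BJ)/def2-SVP in the gas phase. The blind forecast of 11.0 kcal/mol for the barrier in electronic energy above the separated molecules at ωB97M-V/def2-TZVP//B3LYP-D3(BJ)/def2-SVP in the gas phase was 9.7 kcal/mol too high. What lies on the product side? There the calculation finds a reaction energy in electronic energy between the separate, relaxed molecules of the two sides at ωB97M-V/def2-TZVP//B3LYP-D3(BJ)/def2-SVP in the gas phase that comes to -64.2 kcal/mol. As to that quantity, the blind forecast of -42.0 kcal/mol for the reaction energy in electronic energy between the separate, relaxed molecules of the two sides at ωB97M-V/def2-TZVP//B3LYP-D3(BJ)/def2-SVP in the gas phase was 22.2 kcal/mol too high.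

What happens to the same saddle point when only the level changes? Side by side, on the geometries optimised at B3LYP-D3(BJ)/def2-SVP, the saddle point's and those of the minima on both sides, the barrier in electronic energy above the separated molecules in the gas phase comes to -0.8 kcal/mol at B3LYP-D3(BJ)/def2-SVP, -1.4 kcal/mol at M06-2X/6-31G(d), 2.1 kcal/mol at M06-2X/def2-TZVP, -2.1 kcal/mol at PBE0-D3(BJ)/def2-SVP and 1.3 kcal/mol at ωB97M-V/def2-TZVP. Each can be referred to the level of the geometries. Set against B3LYP-D3(BJ)/def2-SVP, M06-2X/6-31G(d)//B3LYP-D3(BJ)/def2-SVP moves the barrier, counted from the separated molecules, by 0.6 kcal/mol, which counts as about the same, both in electronic energy in the gas phase. Set against B3LYP-D3(BJ)/def2-SVP, M06-2X/def2-TZVP//B3LYP-D3(BJ)/def2-SVP raises the barrier, counted from the separated molecules, by 2.9 kcal/mol, both in electronic energy in the gas phase. Set against B3LYP-D3(BJ)/def2-SVP, PBE0-D3(BJ)/def2-SVP//B3LYP-D3(BJ)/def2-SVP lowers the barrier, counted from the separated molecules, by 1.3 kcal/mol, both in electronic energy in the gas phase.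

What does a surrounding medium do? For toluene, going from the gas phase to a conductor-like polarizable continuum model of toluene at B3LYP-D3(BJ)/def2-SVP, in electronic energy, raises the barrier, counted from the separated molecules, by 1.5 kcal/mol. For acetonitrile, going from the gas phase to a conductor-like polarizable continuum model of acetonitrile at B3LYP-D3(BJ)/def2-SVP, in electronic energy, raises the barrier, counted from the separated molecules, by 2.9 kcal/mol. With the other acetonitrile model, going from the gas phase to the SMD (solvation model based on density) continuum model of acetonitrile at B3LYP-D3(BJ)/def2-SVP, in electronic energy, raises the barrier, counted from the separated molecules, by 2.3 kcal/mol.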